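`c1c[n:7][c:2]([N:1]=[N+:9]=[N-:8])o1>>c1c[n:7]2[n:8][n:9][n:1][c:2]2o1`

`CC(=O)c1co[c:2]([N:1]=[N+:9]=[N-:8])[n:7]1>>CC(=O)c1co[c:2]2[n:1][n:9][n:8][n:7]12`

One class holds both reactions shown: taken from left to right as drawn, either one is an azide-tetrazole ring closure.

The single change between the two structures is the substituent on the ring carbon bonded to N7: the hydrogen member has a hydrogen atom there, the acetyl member an acetyl group. On the left-hand side of each reaction stands an oxazole whose ring atom C2 lies between N7 and the ring oxygen and bears an open azide chain, N1, N9 and N8 in that sequence, with a positive formal charge on N9 and a negative one on N8. On the right-hand side of each stands a neutral bicycle: the oxazole ring is fused to a tetrazole ring, the five-membered ring C2, N1, N9, N8, N7, with C2 and N7 as the two shared atoms. The new bond is N7-N8, the one bond that forms, and it closes that ring. No connection between two atoms is gone. In a Kekulé drawing of the right-hand side, C2-N1 rises to a double bond, C2-N7 and N1-N9 each drop to a single bond, and both formal charges are gone. The changed group stands next to N7, an atom whose bonds change, on both sides of each reaction.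

Structures are not part of the comparison: reactants and products are those optimised at B3LYP-D3(BJ)/def2-SVP for both levels; the reaction energies compared are electronic ones, for the gas phase; two reaction energies within 1.0 kcal/mol of each other are too close to call; otherwise the more negative one is named as the lower; a reaction energy is, for both members, the difference between the reactant and the product, each at its lowest located minimum, left-hand side subtracted from right-hand side.

For the reaction energy at B3LYP/def2-SVP the calculation returns 16.3 kcal/mol for the hydrogen member and 17.8 kcal/mol for the acetyl member; the two differ by 1.5 kcal/mol, with the hydrogen member the lower.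

At B3LYP-D3(BJ)/def2-SVP the reaction energy of the hydrogen member is 15.4 kcal/mol and that of the acetyl member 16.4 kcal/mol; neither is named as the lower, since 1.0 kcal/mol is too close to call.

The acetyl member's reaction energy less the hydrogen member's equals the energy of an exchange on paper, in which the acetyl member's reaction runs forwards and the hydrogen member's backwards.

Between B3LYP/def2-SVP and B3LYP-D3(BJ)/def2-SVP the shifts in reaction energy are -0.9 kcal/mol for the hydrogen member, -1.4 kcal/mol for the acetyl member: the difference goes from +1.5 kcal/mol to +1.0 kcal/mol, a change of 0.5 kcal/mol.

Within the class (447 counted pairs from 391 reactions), signs aside, the median is 0.7 kcal/mol for a reaction energy's shift and 0.1 kcal/mol for a difference's change, and 0.1 kcal/mol bounds the change in eight pairs out of ten; of 166 pairs with a lower member at B3LYP/def2-SVP, that member is still the lower at B3LYP-D3(BJ)/def2-SVP in 159, the other one in none, and the call is too close in 7; this pair is one of the pairs counted for the class.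

If a further pair from the class is to be judged, the difference at B3LYP/def2-SVP serves as the estimate at B3LYP-D3(BJ)/def2-SVP, to within 0.1 kcal/mol eight times out of ten; in 159 of the 166 ranked pairs the lower member stays the same; for a single reaction energy the median shift is 0.7 kcal/mol: at least twice a difference's 0.1 kcal/mol; agreement between the two settings is counted; the accuracy of either level is a separate matter.

The rule, applied to this pair, misses by 0.5 kcal/mol, outside the 0.1 kcal/mol allowed; at B3LYP/def2-SVP the lower reaction energy belongs to the hydrogen member; at B3LYP-D3(BJ)/def2-SVP the call is too close.

How often such an estimate holds was counted on some computed cases of the class; for further cases it may hold less often.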